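Each of the four reactions joins the same dipole to a terminal alkene, and the groups on and next to the reacting atoms can be read straight from the drawing. The dipole is `CC(=O)/[CH:1]=[N+:4](/C)[O-:2]`: C1 carries one hydrogen and an acetyl group, N4 carries a methyl group and a formal positive charge, and O2, bonded to N4, carries the formal negative charge. For the cyclopropyl member the whole change is drawn as `CC(=O)/[CH:1]=[N+:4](/C)[O-:2].C1CC1[CH:3]=[CH2:7]>>CC(=O)[C@H:1]1[N:4](C)[O:2][CH2:7][C@H:3]1C1CC1`. C7 is the methylene end of the alkene, and C3 is its substituted carbon. Two bonds form, C1-C3 and O2-C7, so a ring of five atoms closes through C1, N4, O2, C7 and C3. C1-N4 drops to a single bond in the same step, and C3-C7 drops to a single bond as well. The group that varies sits on C3, the alkene carbon that meets C1. Once the ring has closed, that group stands on the ring carbon adjacent to the one bearing the acetyl group.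

The alkene partners are `[CH2:7]=[CH:3]C1CC1` for the cyclopropyl member, `[CH2:7]=[CH:3]NC(C)=O` for the acetamido member, `C=CC[CH:3]=[CH2:7]` for the allyl member and `[CH2:7]=[CH:3]CCC` for the propyl member. By the atom bound to C3 they fall into two groups. In the acetamido member that atom is nitrogen, the nitrogen of an amide that bears one hydrogen and an acetyl group. In the other three it is carbon: a carbon of a three-membered ring in the cyclopropyl member, and a methylene carbon in the allyl and propyl members. Those last two groups are chains of three carbons. The allyl chain ends in a second carbon-carbon double bond, set apart from the reacting one by that methylene, and the propyl chain is saturated.

What should the group on C3 do to the barrier? The forecaster reasoned that the acetyl group on C1 would leave the dipole short of electrons, and that the reaction would speed up as the alkene grew richer. The forecaster expected that the acetamido group would raise the occupied orbital of the alkene the most, since its nitrogen lone pair would conjugate directly with C3. It reasoned that the nitrogen could also share positive character building on C3, and that the amide hydrogen could lean toward an oxygen of the dipole. The forecaster judged that the cyclopropyl group would be the next best donor, because its bent ring bonds would conjugate with the alkene. The forecaster thought that the propyl and allyl groups would behave almost alike as simple attachments to C3. It argued that the propyl chain would be a slightly better inductive donor, and that the remote vinyl group of the allyl member would withdraw a little. The forecaster expected that the barriers would rise from the acetamido member through the cyclopropyl member and the propyl member to the allyl member.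

How high are the barriers in the calculation? For the energies, unless something else is named, barriers are counted from the separated molecules and given in electronic energy, in the gas phase, at ωB97M-V/def2-TZVP//B3LYP-D3(BJ)/def2-SVP. The members are compared by their exo transition states, and the endo ones are left out. The blind forecast that the barriers would rise in the order the acetamido member, the cyclopropyl member, the propyl member and the allyl member does not hold: in rising order of the barrier in electronic energy above the separated molecules at ωB97M-V/def2-TZVP//B3LYP-D3(BJ)/def2-SVP in the gas phase: the allyl member, 14.3 kcal/mol, and the propyl member, 14.4 kcal/mol, about the same; the cyclopropyl member, 15.5 kcal/mol, and the acetamido member, 15.7 kcal/mol, about the same. The series covers a range of 1.4 kcal/mol between the lowest and the highest value of the barrier in electronic energy above the separated molecules at ωB97M-V/def2-TZVP//B3LYP-D3(BJ)/def2-SVP in the gas phase in the series. The second set of barriers in the calculation covers a range of 1.3 kcal/mol between the lowest and the highest value of the barrier in electronic energy above the separated molecules at B3LYP-D3(BJ)/def2-SVP in the gas phase in the series.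

What else changes from member to member? The reaction energy is the plainest quantity to ask about. In rising order of the reaction energy in electronic energy between the separate, relaxed molecules of the two sides at ωB97M-V/def2-TZVP//B3LYP-D3(BJ)/def2-SVP in the gas phase: the allyl member, -31.5 kcal/mol, and the propyl member, -31.2 kcal/mol, and the cyclopropyl member, -30.8 kcal/mol, and the acetamido member, -30.7 kcal/mol, about the same.

Next comes the transition state itself, where the two forming bonds can be examined separately. For that question, the bond orders are of Wiberg's kind, in the IAO basis, at B3LYP-D3(BJ)/def2-SVP. Along the path, the transition state is central in all four members. Take O2-C7, the bond that closes on the methylene end. In rising order of the length of O2-C7 at the transition state: the acetamido member, 1.95 Å; the cyclopropyl member, 2.01 Å, and the allyl member, 2.03 Å, and the propyl member, 2.04 Å, about the same. The same bond can also be followed through its bond order. In rising order of the share of its change in bond order that O2-C7 has made at the transition state: the allyl member, 42%, and the propyl member, 42%, and the cyclopropyl member, 43%, about the same; the acetamido member, 49%. The other forming bond reaches the carbon that bears the varied group. C1-C3 stands at 40% of its change in bond order at the transition state of the cyclopropyl member, and C1-C3 stands at 39% of its change in bond order at the transition state of the acetamido member. Likewise, C1-C3 stands at 39% of its change in bond order at the transition state of the propyl member, and C1-C3 stands at 39% of its change in bond order at the transition state of the allyl member.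

One number remains, and it asks how evenly the two forming bonds change. In rising order of the synchronicity at the transition state: the acetamido member, 0.88; the cyclopropyl member, 0.95, and the allyl member, 0.97, and the propyl member, 0.97, about the same. At the transition state of the cyclopropyl member, O2-C7 and C1-C3 are about equally far along. O2-C7 and C1-C3 are about equally far along at the transition state of the propyl member, and at the transition state of the allyl member, O2-C7 and C1-C3 are about equally far along.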